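Bonds to make and break in `FC(F)[CH2:1][OH:4].CCCC[C:6](C)=[O:7]>>FC(F)[CH:1]=[O:4].CCCC[C@H:6](C)[OH:7]`: H1-C6 and H4-O7 form, H1-C1 and O4-H4 break. Reading the drawing: C1 sits in the alcohol, next to the carbon with the two fluorines, and holds O4; H1 is on C1 and H4 is on O4. C6 is the carbonyl carbon of the ketone, with a methyl and a butyl group on it, and O7 is its oxygen. H1 moves from C1 to C6, and H4 moves from O4 to O7. C1-O4 rises to a double bond, and C6-O7 drops to a single bond. The alcohol on the left ends as an aldehyde, the ketone as a secondary alcohol. The step drawn here, read from left to right, is an uncatalysed transfer of two hydrogens from an alcohol to a carbonyl group.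

Open questions for this saddle point. How high is it? How far does that height differ from level to level? And how far does the energy between the two sides differ? Keep the geometries straight: the saddle point and the minima on both sides were optimised at B3LYP-D3(BJ)/def2-SVP in the gas phase, and each other level here is a single point on those geometries. For the energies below, the setting, unless another is named: electronic energy, B3LYP-D3(BJ)/def2-SVP, the gas phase, with a barrier measured from the separated molecules.

Shifts go down in my notes ahead of the barriers. To begin, the basis set is swapped on its own: set against B3LYP-D3(BJ)/def2-SVP, B3LYP-D3(BJ)/6-31G(d)//B3LYP-D3(BJ)/def2-SVP raises the barrier, counted from the separated molecules, by 2.9 kcal/mol; both barriers are in electronic energy in the gas phase. Next the basis set stays and the functional is swapped: set against B3LYP-D3(BJ)/def2-SVP, PBE0-D3(BJ)/def2-SVP//B3LYP-D3(BJ)/def2-SVP lowers the barrier, counted from the separated molecules, by 1.5 kcal/mol; both barriers are in electronic energy in the gas phase. In the remaining case, functional and basis set are both swapped: set against B3LYP-D3(BJ)/def2-SVP, ωB97X-D/def2-TZVP//B3LYP-D3(BJ)/def2-SVP raises the barrier, counted from the separated molecules, by 8.8 kcal/mol; both barriers are in electronic energy in the gas phase.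

Now the barriers themselves, in that order of levels, with the geometry's own level at the head. On the geometries optimised at B3LYP-D3(BJ)/def2-SVP, the saddle point's and those of the minima on both sides, the barrier in electronic energy above the separated molecules in the gas phase comes to 25.1 kcal/mol at B3LYP-D3(BJ)/def2-SVP, 28.0 kcal/mol at B3LYP-D3(BJ)/6-31G(d), 23.6 kcal/mol at PBE0-D3(BJ)/def2-SVP and 33.9 kcal/mol at ωB97X-D/def2-TZVP.

Now the energy between the two sides of the step, in the same order. The geometry's own level gives a reaction energy that comes to 13.6 kcal/mol in electronic energy between the separate, relaxed molecules of the two sides at B3LYP-D3(BJ)/def2-SVP in the gas phase. Next comes a reaction energy that comes to 13.8 kcal/mol in electronic energy between the separate, relaxed molecules of the two sides at B3LYP-D3(BJ)/6-31G(d)//B3LYP-D3(BJ)/def2-SVP in the gas phase. Then the calculation has a reaction energy that comes to 14.3 kcal/mol in electronic energy between the separate, relaxed molecules of the two sides at PBE0-D3(BJ)/def2-SVP//B3LYP-D3(BJ)/def2-SVP in the gas phase. The notes close with a reaction energy that comes to 13.4 kcal/mol in electronic energy between the separate, relaxed molecules of the two sides at ωB97X-D/def2-TZVP//B3LYP-D3(BJ)/def2-SVP in the gas phase.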